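`FC(F)[C:4]#[N+:2][S-:3].C[C:9]1=[CH:1]CCC1=O`

How far does the barrier of the step below move between two kinds of calculation, where does that move stand among the steps of its class, and what is to be allowed for on a next step of that class?

A difluoromethyl group sits on C4, and C4 is joined to N2 by a triple bond. N2 carries the formal positive charge, and S3, bonded to N2 alone, carries the formal negative charge. In the other molecule, a cyclopentenone, a methyl group sits on the alkene carbon C9, and C9 is also bonded to the ketone carbon of the five-membered ring. The second alkene carbon, C1, bears one hydrogen and a ring methylene group. The reaction as drawn is `FC(F)[C:4]#[N+:2][S-:3].C[C:9]1=[CH:1]CCC1=O>>C[C@:9]12C(=O)CC[C@H:1]1[S:3][N:2]=[C:4]2C(F)F`. As drawn, from left to right, this step is a 1,3-dipolar cycloaddition of a nitrile sulfide to an alkene.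

The nitrile sulfide `FC(F)[C:4]#[N+:2][S-:3]` reacts through C4 and S3, the two ends of the three-atom unit C4, N2, S3. The alkene `C[C:9]1=[CH:1]CCC1=O` reacts through C9 and C1. Two bonds form: C4-C9 joins the nitrile carbon to the methyl-bearing ring carbon, and S3-C1 joins the sulfur to the ring carbon that bears hydrogen. In the same step, C4-N2 drops to a double bond and C9-C1 drops to a single bond.

The product `C[C@:9]12C(=O)CC[C@H:1]1[S:3][N:2]=[C:4]2C(F)F` has a new five-membered ring of C9, C4, N2, S3 and C1, fused to the cyclopentanone ring through C9 and C1. C9 now bears four carbon neighbours, C1 bears sulfur and keeps its hydrogen, C4 keeps the difluoromethyl group, and the formal charges are gone.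

Barriers from the complex of the two partners, in electronic energy, in the gas phase, on geometries optimised at B3LYP-D3(BJ)/def2-SVP. From the separated molecules this step's barrier at B3LYP/def2-SVP reads 10.7 kcal/mol; they first bind to a complex 6.5 kcal/mol below them, and from that complex the barriers here are counted. The depth of the complex is no sharp number here: in a double-zeta basis close partners borrow each other's basis functions, and that lowers both the complex and the transition state by a few kcal/mol against the separated molecules. This step's barrier is 17.2 kcal/mol at B3LYP/def2-SVP and 13.0 kcal/mol at B3LYP-D3(BJ)/def2-SVP: it moves by -4.2 kcal/mol. Eight of ten of the 667 steps of its class computed alike show a move between -3.8 kcal/mol and -1.2 kcal/mol, with a median of -2.7 kcal/mol: this step lies under the lower end of that span. The barrier at B3LYP/def2-SVP with the class's median added came within 1.5 kcal/mol of the barrier at B3LYP-D3(BJ)/def2-SVP in eight of ten or more of these steps: allow for as much on a next step of the class. For this step the sum is 14.5 kcal/mol and the barrier at B3LYP-D3(BJ)/def2-SVP 13.0 kcal/mol: 1.5 kcal/mol apart, within the allowance; that allowance is the span's longer side: a step can lie beyond the nearer end of the span and within the allowance; taken as it is, the barrier at B3LYP/def2-SVP misses that at B3LYP-D3(BJ)/def2-SVP by 4.2 kcal/mol; this step is itself among the 667 steps counted.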